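`C[N-:4][N+:8]#[C:5]C(F)(F)F.CNC(=O)[CH:6]=[CH2:9]`

Start with the ring of five atoms at the saddle point of this step, the ring in which the bonds change: N4, N8, C5, C6 and C9. Here is the reaction as drawn: `C[N-:4][N+:8]#[C:5]C(F)(F)F.CNC(=O)[CH:6]=[CH2:9]>>CNC(=O)[C@@H:6]1[C:5](C(F)(F)F)=[N:8][N:4](C)[CH2:9]1`.

What do you have on the left? One partner, `C[N-:4][N+:8]#[C:5]C(F)(F)F`, brings a chain of three atoms. N4 carries a methyl group and a formal minus charge, N8 carries a formal plus charge, and C5, triply bonded to N8, carries the trifluoromethyl group. The other partner, `[CH2:9]=[CH:6]C(=O)NC`, brings the carbon-carbon double bond C6-C9. C6 carries the amide group, whose nitrogen bears a methyl group of its own, and C9 is a methylene end.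

Which atoms have to meet? Read the product, `CNC(=O)[C@H:6]1[CH2:9][N:4](C)[N:8]=[C:5]1C(F)(F)F`. There C5 is bonded to C6, and N4 is bonded to C9. So the two ends of the chain close onto the two ends of the double bond. Note the sense of the addition: the carbon with the trifluoromethyl group bonds to the carbon with the amide group, and the nitrogen with the methyl group bonds to the methylene end.

What becomes of the remaining bonds? C5-N8 drops to a double bond, and C6-C9 drops to a single bond. N4 and N8 stay joined by a single line as drawn, and their formal charges are gone. Count the hydrogens too: C6 keeps one, C9 keeps two, and no hydrogen passes from one partner to the other. The product is a neutral five-membered ring, and C6 is a stereocentre in it as drawn.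

How high is the barrier to this ring closure? Energies are electronic, at B3LYP-D3(BJ)/def2-SVP; the barrier is counted from the complex of the two partners; each number in a solvent rests on single points at the gas-phase geometries and is set against the gas phase; 0.5 kcal/mol or less counts as about the same. In the calculation the step has a barrier of 5.5 kcal/mol in the gas phase. With the conductor-like model, acetonitrile raises the barrier by 1.1 kcal/mol; toluene raises it by 0.7 kcal/mol. With SMD, acetonitrile raises the barrier by 1.3 kcal/mol; toluene raises it by 0.7 kcal/mol. For each solvent the two continuum models, the conductor-like one and SMD, give barriers within 0.5 kcal/mol of each other. The charges are IAO charges. The labelled atoms are N4 with its methyl group, its neighbour N8, C5 with the trifluoromethyl group, C6 with the amide group and the methylene end C9, and at them C5-C6 and N4-C9 form, C5-N8 drops to a double bond and C6-C9 drops to a single bond. At the transition state the labelled atoms bear 0.16 e less charge, signs aside, than at the reactant end of the path. In every 100 steps computed alike whose labelled atoms bear over 0.10 e less charge, signs aside, at the transition state, acetonitrile in the conductor-like model lowers the barrier in 31, raises it in 34 and leaves it about the same in 35: this step belongs to the 34 with the higher barrier; in SMD acetonitrile raises this step's barrier.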